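`O=c1o[cH:5][c:1](-c2ccccc2)[cH:4][cH:9]1.CS[C:8]#[CH:3]`

C5 of the pyrone carries a hydrogen and is bonded to the ring oxygen. C9 carries a hydrogen and is bonded to the ring's carbonyl carbon. The phenyl group sits on C1, the ring carbon bonded to C5. In the alkyne, C8 carries a methylthio group and C3 carries a hydrogen. The step as drawn is `O=c1o[cH:5][c:1](-c2ccccc2)[cH:4][cH:9]1.CS[C:8]#[CH:3]>>CS[C:8]1=[CH:3][C@@H:9]2C(=O)O[C@H:5]1[C:1](c1ccccc1)=[CH:4]2`.

The step drawn here, read from left to right, is a Diels-Alder reaction of a 2-pyrone with an alkyne.

What is each molecule? On the left stand two: the pyrone `O=c1[cH:9][cH:4][c:1](-c2ccccc2)[cH:5]o1`, a six-membered ring of five carbons and one oxygen with a carbonyl oxygen outside the ring, and the alkyne `[CH:3]#[C:8]SC`, a terminal carbon-carbon triple bond with the methylthio group at its other end. On the right stands one molecule, the bicyclic ester `CS[C:8]1=[CH:3][C@H:9]2[CH:4]=[C:1](c3ccccc3)[C@@H:5]1OC2=O`. Its two bridgeheads, C5 and C9, each keep a hydrogen and are joined by three bridges of two atoms each: the ester bridge, the C3-C8 bridge and the C4-C1 bridge.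

Which bonds are new on the product side? There are two, C9-C3 and C5-C8, and each joins a carbon of the alkyne to a carbon of the pyrone ring.

Which bonds are gone? The drawing breaks no link between two atoms; what is gone is multiple bonding. C3-C8, a triple bond on the left, is a double bond on the right. C1-C5 drops to a single bond, C9-C4 drops to a single bond, and C4-C1 rises to a double bond.

All energies are electronic energies in the gas phase; each reaction energy is taken between the separate, relaxed molecules of the two sides; one set of geometries, optimised at B3LYP-D3(BJ)/def2-SVP, serves both levels. This step's reaction energy reads -32.9 kcal/mol at B3LYP/def2-SVP and -42.3 kcal/mol at B3LYP-D3(BJ)/def2-SVP; that is a shift of -9.4 kcal/mol. Among the 389 steps counted for this class, the shift has its median at -9.0 kcal/mol; -10.6 kcal/mol to -7.8 kcal/mol holds eight of ten; this step is among those counted and lies inside that span. For a further step in this class, its reaction energy at B3LYP/def2-SVP less 9.0 kcal/mol stands for the one at B3LYP-D3(BJ)/def2-SVP, allowing 1.6 kcal/mol, that span's farthest reach from its median; what the margin covers is the shift's spread among the counted steps, not the error of either level. For this step the rule yields -32.9 kcal/mol less 9.0 kcal/mol, that is -41.9 kcal/mol; at B3LYP-D3(BJ)/def2-SVP the calculation gives -42.3 kcal/mol, 0.4 kcal/mol away, inside the margin.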